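Groups first, straight from the drawing of `CC(C)O/[CH:1]=[CH:7]/[CH2:8][B:2]1OCCO1>>CC(C)O[C@H:1]([CH:7]=[CH2:8])[B:2]1OCCO1`. On the left, C1 carries the isopropoxy oxygen and one hydrogen and is double-bonded to C7. C8 is the methylene carbon next to C7, and it holds B2. The boron atom belongs to a five-membered ring with two oxygens and two carbons. On the right, C1 holds the isopropoxy oxygen, B2 and C7, and C7 and C8 make a terminal vinyl group. Reading across the arrow: B2-C1 forms, B2-C8 breaks, C7-C1 drops to a single bond, and C8-C7 rises to a double bond. As drawn, from left to right, this step is a 1,3-borotropic shift of an allylboron compound.

The saddle point and the minima on both sides were optimised at B3LYP-D3(BJ)/def2-SVP, and every other level here is a single point on those geometries. How high does the barrier of this step come out? How far does the number differ from level to level? And what does the reaction energy come to at each of them?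

Convention for these notes: unless something else is named, barriers are counted from the reactant at its lowest located minimum and given in electronic energy, in the gas phase, at B3LYP-D3(BJ)/def2-SVP. The reference for everything below is a barrier of 44.8 kcal/mol at B3LYP-D3(BJ)/def2-SVP in the gas phase, in electronic energy, above the reactant at its lowest located minimum. The first single point comes to a barrier of 48.5 kcal/mol at B3LYP/6-31G(d)//B3LYP-D3(BJ)/def2-SVP in the gas phase, in electronic energy, above the reactant at its lowest located minimum. The second one comes to a barrier of 47.7 kcal/mol at B3LYP-D3(BJ)/def2-TZVP//B3LYP-D3(BJ)/def2-SVP in the gas phase, in electronic energy, above the reactant at its lowest located minimum. The third returns a barrier of 41.5 kcal/mol at M06-2X/6-31G(d)//B3LYP-D3(BJ)/def2-SVP in the gas phase, in electronic energy, above the reactant at its lowest located minimum. The fourth returns a barrier of 44.9 kcal/mol at ωB97X-D/6-311+G(d,p)//B3LYP-D3(BJ)/def2-SVP in the gas phase, in electronic energy, above the reactant at its lowest located minimum. The fifth gives a barrier of 45.1 kcal/mol at ωB97X-D/def2-TZVP//B3LYP-D3(BJ)/def2-SVP in the gas phase, in electronic energy, above the reactant at its lowest located minimum.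

Now the reaction energies, in the same order of levels. The reference here is a 9.2 kcal/mol reaction energy at B3LYP-D3(BJ)/def2-SVP in the gas phase, in electronic energy, between the reactant and the product, each at its lowest located minimum. The first single point gives a 10.6 kcal/mol reaction energy at B3LYP/6-31G(d)//B3LYP-D3(BJ)/def2-SVP in the gas phase, in electronic energy, between the reactant and the product, each at its lowest located minimum. The second gives a 9.1 kcal/mol reaction energy at B3LYP-D3(BJ)/def2-TZVP//B3LYP-D3(BJ)/def2-SVP in the gas phase, in electronic energy, between the reactant and the product, each at its lowest located minimum. The third gives a 9.4 kcal/mol reaction energy at M06-2X/6-31G(d)//B3LYP-D3(BJ)/def2-SVP in the gas phase, in electronic energy, between the reactant and the product, each at its lowest located minimum. The fourth gives a 9.3 kcal/mol reaction energy at ωB97X-D/6-311+G(d,p)//B3LYP-D3(BJ)/def2-SVP in the gas phase, in electronic energy, between the reactant and the product, each at its lowest located minimum. The fifth gives a 9.6 kcal/mol reaction energy at ωB97X-D/def2-TZVP//B3LYP-D3(BJ)/def2-SVP in the gas phase, in electronic energy, between the reactant and the product, each at its lowest located minimum.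

Now the shifts against the geometry's own level, again in that order. Starting with the first single point, from B3LYP-D3(BJ)/def2-SVP to B3LYP/6-31G(d)//B3LYP-D3(BJ)/def2-SVP the barrier, counted from the reactant at its lowest located minimum, rises by 3.7 kcal/mol; both barriers are in electronic energy in the gas phase. For the second, from B3LYP-D3(BJ)/def2-SVP to B3LYP-D3(BJ)/def2-TZVP//B3LYP-D3(BJ)/def2-SVP the barrier, counted from the reactant at its lowest located minimum, rises by 2.9 kcal/mol; both barriers are in electronic energy in the gas phase. For the third, from B3LYP-D3(BJ)/def2-SVP to M06-2X/6-31G(d)//B3LYP-D3(BJ)/def2-SVP the barrier, counted from the reactant at its lowest located minimum, falls by 3.3 kcal/mol; both barriers are in electronic energy in the gas phase. For the fourth, from B3LYP-D3(BJ)/def2-SVP to ωB97X-D/6-311+G(d,p)//B3LYP-D3(BJ)/def2-SVP the barrier, counted from the reactant at its lowest located minimum, moves by 0.1 kcal/mol: the two values count as about the same; both barriers are in electronic energy in the gas phase. And for the fifth, from B3LYP-D3(BJ)/def2-SVP to ωB97X-D/def2-TZVP//B3LYP-D3(BJ)/def2-SVP the barrier, counted from the reactant at its lowest located minimum, moves by 0.3 kcal/mol: the two values count as about the same; both barriers are in electronic energy in the gas phase.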